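Start with the drawing and look at what sits on the reacting atoms: `CS/[CH:9]=[CH:4]/[CH:6]=[CH2:2].c1cncc(C[CH:8]=[O:5])c1>>CS[C@@H:9]1[CH:4]=[CH:6][CH2:2][O:5][C@H:8]1Cc1cccnc1`. What do you see on the left? In the four-carbon chain, C9 carries the methylthio group, and C2 at the other end is a bare methylene end. In the aldehyde, C8 carries its hydrogen and a methylene link to the pyridine ring, and O5 is the carbonyl oxygen. Which bonds must change? C9-C8 forms and C2-O5 forms, so a six-membered ring containing oxygen closes in the product. C9-C4, C6-C2 and C8-O5 each drop to a single bond, and C4-C6 rises to a double bond.

The step drawn here, read from left to right, is a hetero-Diels-Alder reaction of a diene with a heterodienophile.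

At the saddle point the reacting atoms form a ring of six atoms, and the shape is exo. That saddle point and the minima on both sides were optimised at B3LYP-D3(BJ)/def2-SVP, and every other level you meet in this case is a single point on those structures.

Now the open questions. How high is the barrier? How much energy does the step release? And what becomes of both numbers at another level? Here the level is B3LYP-D3(BJ)/def2-SVP in the gas phase, energies are told in electronic energy and a barrier is measured from the separated molecules, save where something else is named. For this step the calculation finds a barrier of 18.3 kcal/mol at B3LYP-D3(BJ)/def2-SVP in the gas phase, in electronic energy, above the separated molecules. The whole step comes with a -27.6 kcal/mol reaction energy at B3LYP-D3(BJ)/def2-SVP in the gas phase, in electronic energy, between the separate, relaxed molecules of the two sides.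

Now keep the structures and change the level. What do you get from B3LYP/def2-SVP? On these structures, that single point yields a barrier of 31.0 kcal/mol at B3LYP/def2-SVP//B3LYP-D3(BJ)/def2-SVP in the gas phase, in electronic energy, above the separated molecules. Beside it stands a -16.9 kcal/mol reaction energy at B3LYP/def2-SVP//B3LYP-D3(BJ)/def2-SVP in the gas phase, in electronic energy, between the separate, relaxed molecules of the two sides. And what does the dispersion term do to the barrier? At B3LYP-D3(BJ)/def2-SVP, in electronic energy, the D3(BJ) dispersion term lowers the barrier, counted from the separated molecules, by 12.7 kcal/mol.

Last, again as a single point on the same structures, you have a barrier of 20.5 kcal/mol at PBE0-D3(BJ)/def2-TZVP//B3LYP-D3(BJ)/def2-SVP in the gas phase, in electronic energy, above the separated molecules. With it comes a -29.3 kcal/mol reaction energy at PBE0-D3(BJ)/def2-TZVP//B3LYP-D3(BJ)/def2-SVP in the gas phase, in electronic energy, between the separate, relaxed molecules of the two sides. How big is the shift against the level of the optimisation? From B3LYP-D3(BJ)/def2-SVP to PBE0-D3(BJ)/def2-TZVP//B3LYP-D3(BJ)/def2-SVP the barrier, counted from the separated molecules, rises by 2.2 kcal/mol; both barriers are in electronic energy in the gas phase.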